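Start with the structures, and look first at which groups sit on the reacting atoms. Here is the phenyl member as drawn: `c1ccc([N+:3](=[CH2:1])[O-:9])cc1.N#C/[CH:6]=[CH:4]/C#N>>N#C[C@H:6]1[CH2:1][N:3](c2ccccc2)[O:9][C@@H:4]1C#N`. In `[CH2:1]=[N+:3]([O-:9])c1ccccc1`, C1 is a bare methylene end, double-bonded to N3. N3 carries the formal plus charge, and O9, bonded to N3, carries the formal minus charge. The partner, `N#C/[CH:6]=[CH:4]/C#N`, has a double bond between C4 and C6, and each of these two carbons bears one cyano group and one hydrogen.

Which bonds change? C1-C6 forms and O9-C4 forms. As drawn, C1-N3 drops to a single bond and C6-C4 drops to a single bond. At the transition state the reacting atoms C1, N3, O9, C4 and C6 form a ring of five atoms, and all four members share this. The product, `N#C[C@H:6]1[CH2:1][N:3](c2ccccc2)[O:9][C@@H:4]1C#N`, keeps that ring, with the two cyano groups on the neighbouring atoms C4 and C6.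

Now, what differs from member to member? You can see at once that it is the group on N3, and nothing else. The partner stays the same throughout. In `[CH2:1]=[N+:3]([O-:9])C(C)(C)C`, N3 holds a tert-butyl group, a carbon with three methyl groups. In `[CH2:1]=[N+:3]([O-:9])CC`, N3 holds an ethyl group, a methylene carbon with one methyl group. In `[CH2:1]=[N+:3]([O-:9])C1CC1`, N3 holds a cyclopropyl group, a ring of three carbons. Where does this group sit? It stands directly on a reacting atom, and its attached carbon is two bonds from C1 and two bonds from O9. Its atoms lie outside the ring of five.

How would you sort the four? Phenyl and cyclopropyl put a ring on N3, while tert-butyl and ethyl put an open chain there. Sort them another way and the attached carbon bears no hydrogen in phenyl and tert-butyl, but bears hydrogen in ethyl and cyclopropyl.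

How high is each climb, then, and what else changes from member to member? Before any numbers, you need the convention: energies are given in electronic energy at ωB97M-V/def2-TZVP//B3LYP-D3(BJ)/def2-SVP in the gas phase and a barrier is counted from the separated molecules, unless something else is named. Computed, the four members stand in rising order of the barrier in electronic energy above the separated molecules at ωB97M-V/def2-TZVP//B3LYP-D3(BJ)/def2-SVP in the gas phase: the phenyl member, 3.1 kcal/mol; the tert-butyl member, 4.3 kcal/mol, and the ethyl member, 4.6 kcal/mol, about the same; the cyclopropyl member, 5.7 kcal/mol. The series spans a range of 2.6 kcal/mol between the lowest and the highest value of the barrier in electronic energy above the separated molecules at ωB97M-V/def2-TZVP//B3LYP-D3(BJ)/def2-SVP in the gas phase in the series.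

Take one quantity at a time. What about the energy of the whole reaction? In the calculation, in rising order of the reaction energy in electronic energy between the separate, relaxed molecules of the two sides at ωB97M-V/def2-TZVP//B3LYP-D3(BJ)/def2-SVP in the gas phase: the phenyl member, -34.5 kcal/mol; the cyclopropyl member, -32.2 kcal/mol, and the tert-butyl member, -32.0 kcal/mol, and the ethyl member, -31.6 kcal/mol, about the same.

Next come the bonds at the transition state, and for them you need a measure: the bond orders are of Wiberg's kind, in the IAO basis, at B3LYP-D3(BJ)/def2-SVP. How far have the two new bonds come? The two forming bonds have made 39% of their change in bond order on average at the transition state of the phenyl member, and the transition state of the phenyl member is early. Next to that stand two further members: the two forming bonds have made 46% of their change in bond order on average at the transition state of the tert-butyl member, and the two forming bonds have made 43% of their change in bond order on average at the transition state of the ethyl member. The last of the four adds its own value: the two forming bonds have made 44% of their change in bond order on average at the transition state of the cyclopropyl member. As for the position of the others, the transition state of the tert-butyl member is central, the transition state of the ethyl member is central and the transition state of the cyclopropyl member is central.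

What about the distances themselves? Take O9-C4. The optimised structures have this distance in rising order of the length of O9-C4 at the transition state: the tert-butyl member, 2.01 Å, and the ethyl member, 2.03 Å, about the same; the cyclopropyl member, 2.09 Å, and the phenyl member, 2.10 Å, about the same. Does that distance go along with the barrier?

Among the four members, in two of the four pairs that differ in both, the lower barrier in electronic energy above the separated molecules at ωB97M-V/def2-TZVP//B3LYP-D3(BJ)/def2-SVP in the gas phase goes with the shorter O9-C4 distance at the transition state, in the other two with the longer: the two do not go one way together; in one further pair the barrier differs though that distance does not.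

The other new bond is C1-C6. Its distance comes out in rising order of the length of C1-C6 at the transition state: the cyclopropyl member, 2.02 Å, and the tert-butyl member, 2.03 Å, about the same; the ethyl member, 2.07 Å, and the phenyl member, 2.10 Å, about the same. And does the C1-C6 distance go along with the barrier?

Among the four members, in every pair that differs in both, the lower barrier in electronic energy above the separated molecules at ωB97M-V/def2-TZVP//B3LYP-D3(BJ)/def2-SVP in the gas phase goes with the longer C1-C6 distance at the transition state; in two further pairs the barrier differs though that distance does not.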